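Let us take the step as drawn, `C[c:8]1nc[cH:5][n:2][n:4]1.c1cncc([C:9]#[CH:1])c1>>C[c:8]1nc[cH:5][c:9](-c2cccnc2)[cH:1]1.[N:2]#[N:4]`, and start with the atoms that react. In the six-membered ring, C8 carries the methyl group and sits between N4 and the third ring nitrogen. C5 carries a hydrogen and sits next to N2. N2 and N4 are bonded to each other. And the partner? C1 is the end of the triple bond and carries a hydrogen, while C9 carries the pyridine ring. So you can read off two new bonds: C8-C1 forms and C5-C9 forms. Two ring bonds are lost: C8-N4 breaks and N2-C5 breaks. N2 and N4 stay bonded and leave the ring as dinitrogen.

The step drawn here, read from left to right, is a Diels-Alder reaction of a triazine or pyridazine with an alkyne in which dinitrogen leaves in the same kinetic step. From the saddle point the path followed at this level leads down to the aromatic ring and dinitrogen and passes the bicyclic adduct's geometry without stopping at a minimum.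

Now, how high is the barrier of this step? And from where do you count it? One saddle point can carry several numbers, all of them correct, so let us go through them in turn.

To begin with a convention, unless the sentence names something else, read every energy as electronic energy at ωB97M-V/def2-TZVP on geometries from B3LYP-D3(BJ)/def2-SVP in the gas phase and every barrier as measured from the separated molecules. On that footing, this saddle point carries a 23.9 kcal/mol barrier at ωB97M-V/def2-TZVP//B3LYP-D3(BJ)/def2-SVP in the gas phase, in electronic energy, above the separated molecules.

But the two molecules also form a complex, and that minimum is a starting point of its own. The same saddle point also carries a 29.1 kcal/mol barrier at ωB97M-V/def2-TZVP//B3LYP-D3(BJ)/def2-SVP in the gas phase, in electronic energy, above the complex of the two partners. How far apart do the two zeros lie at the level of the geometries? Counted from the complex of the two partners the barrier in electronic energy at B3LYP-D3(BJ)/def2-SVP in the gas phase is 7.3 kcal/mol higher than counted from the separated molecules. The depth of the complex is no sharp number here: in a double-zeta basis close partners borrow each other's basis functions, and that lowers both the complex and the transition state by a few kcal/mol against the separated molecules.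

That settles the zero, so turn to the method. What happens if you keep the geometries and change the level? On the geometries optimised at B3LYP-D3(BJ)/def2-SVP, the saddle point's and those of the minima on both sides, the barrier in electronic energy above the separated molecules in the gas phase comes to 20.5 kcal/mol at B3LYP-D3(BJ)/def2-SVP, 28.5 kcal/mol at B3LYP/6-31G(d), 19.1 kcal/mol at B3LYP-D3(BJ)/6-31G(d), 26.7 kcal/mol at ωB97X-D/def2-TZVP and 23.9 kcal/mol at ωB97M-V/def2-TZVP.

How far does each one sit from the level of the geometries? Going from B3LYP-D3(BJ)/def2-SVP to B3LYP/6-31G(d)//B3LYP-D3(BJ)/def2-SVP, in electronic energy in the gas phase, raises the barrier, counted from the separated molecules, by 8.0 kcal/mol, while going from B3LYP-D3(BJ)/def2-SVP to B3LYP-D3(BJ)/6-31G(d)//B3LYP-D3(BJ)/def2-SVP, in electronic energy in the gas phase, lowers the barrier, counted from the separated molecules, by 1.4 kcal/mol. The third comparison is this: going from B3LYP-D3(BJ)/def2-SVP to ωB97X-D/def2-TZVP//B3LYP-D3(BJ)/def2-SVP, in electronic energy in the gas phase, raises the barrier, counted from the separated molecules, by 6.2 kcal/mol.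

Last come the solvent models. What do they do to the barrier? The barrier, counted from the separated molecules, rises by 1.2 kcal/mol on the way from the gas phase into a conductor-like polarizable continuum model of acetonitrile, at B3LYP-D3(BJ)/def2-SVP, in electronic energy, and the barrier, counted from the separated molecules, rises by 2.1 kcal/mol on the way from the gas phase into the SMD (solvation model based on density) continuum model of acetonitrile, at B3LYP-D3(BJ)/def2-SVP, in electronic energy. For the second solvent, the barrier, counted from the separated molecules, rises by 2.3 kcal/mol on the way from the gas phase into the SMD (solvation model based on density) continuum model of toluene, at B3LYP-D3(BJ)/def2-SVP, in electronic energy, and the barrier, counted from the separated molecules, moves by 0.7 kcal/mol on the way from the gas phase into a conductor-like polarizable continuum model of toluene, at B3LYP-D3(BJ)/def2-SVP, in electronic energy: the two values count as about the same.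

And where does the step lead?

The step has a -96.5 kcal/mol reaction energy at ωB97M-V/def2-TZVP//B3LYP-D3(BJ)/def2-SVP in the gas phase, in electronic energy, between the minima at the two ends of the path. The path shows a -92.6 kcal/mol reaction energy at B3LYP-D3(BJ)/def2-SVP in the gas phase, in electronic energy, between the minima at the two ends of the path.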